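Start with what sits on the reacting atoms in `C[Si](C)(C)O/[CH:4]=[CH:3]/[CH2:5][B:8](C)C>>C[Si](C)(C)O[C@H:4]([B:8](C)C)[CH:3]=[CH2:5]`. As drawn, from left to right, this step is a 1,3-borotropic shift of an allylboron compound.

In the reactant, C4 is a doubly bonded carbon carrying one hydrogen and an oxygen, and that oxygen is capped by a trimethylsilyl group. Its partner in the double bond is C3, which carries one hydrogen and the methylene carbon C5, drawn trans to the oxygen across the double bond. C5 has two hydrogens and is bonded to boron, B8. B8 carries two methyl groups as well as C5, so it has three carbon neighbours and no formal charge. The reacting part is a chain of three carbons, C4, C3 and C5, with the silyl-capped oxygen on one end and boron on the other.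

Four bonds change along that chain. B8-C4 forms. B8-C5 breaks. C5-C3 rises to a double bond. C3-C4 drops to a single bond. The oxygen stays on C4 throughout, the trimethylsilyl group stays on the oxygen, and both methyl groups stay on B8; none of those bonds is among the changes.

The product is an isomer of the reactant. Its new bond joins boron to C4, which now bears hydrogen, oxygen, boron and C3 and is a stereocentre as drawn, while C3 and C5 make up a terminal vinyl group, with C5 as its methylene end.

On geometries from B3LYP-D3(BJ)/def2-SVP throughout: electronic energies in the gas phase, with barriers from the reactant at its lowest located minimum. -2.1 kcal/mol: by so much this step's barrier moves from B3LYP/def2-SVP, 19.9 kcal/mol, to B3LYP-D3(BJ)/def2-SVP, 17.8 kcal/mol. The 131 steps of its class computed alike show -2.2 kcal/mol in the median for that change, eight of ten between -3.0 kcal/mol and -1.4 kcal/mol: this step lies inside that span. The barrier at B3LYP/def2-SVP with the class's median added came within 0.8 kcal/mol of the barrier at B3LYP-D3(BJ)/def2-SVP in eight of ten or more of these steps: allow for as much on a next step of the class. On this step itself 19.9 kcal/mol with the median added gives 17.7 kcal/mol, 0.1 kcal/mol from the 17.8 kcal/mol at B3LYP-D3(BJ)/def2-SVP: within that allowance; without the median added the miss is 2.1 kcal/mol; this step is itself among the 131 steps counted.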